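`[Pd+:4]([c:1]1ncc(s1)COc1cc(nc(C(C)C)n1)C)(<-[OH:6][B-:3]1([c:2]2ccc(F)cc2)OCCO1)<-[P:5](c1ccccc1)(c1ccccc1)c1ccccc1`

C1, P5 and O6 stay on Pd4 on both sides of the step. O6 stays on B3 as well, and B3 keeps its five-membered ring with two oxygens. Here is the step: `[Pd+:4]([c:1]1ncc(s1)COc1cc(nc(C(C)C)n1)C)(<-[OH:6][B-:3]1([c:2]2ccc(F)cc2)OCCO1)<-[P:5](c1ccccc1)(c1ccccc1)c1ccccc1>>[Pd:4](<-[OH:6][B:3]1OCCO1)([c:2]1ccc(F)cc1)([c:1]1sc(cn1)COc1cc(nc(n1)C(C)C)C)<-[P:5](c1ccccc1)(c1ccccc1)c1ccccc1`

The step is the transmetalation of an aryl boronate to palladium. On palladium I read C1 of a thiazole ring, which carries an ether link to a pyrimidine. I also read P5 and O6 there. P5 belongs to triphenylphosphine. On boron I read O6, the two ring oxygens and C2 of the fluorophenyl group. In the drawing, Pd4 holds the plus charge and B3 the minus charge. The drawing leaves it out, but C2 bridges B3 and Pd4 from the start. The origin of both energies and geometries is the neural network potential OrbMol v2.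

The forecaster took Pd4 for a cationic square-planar centre with C2 already leaning into the fourth site, and judged the aryl group of the electron-rich boronate a good nucleophile. It reasoned that O6 stayed bound, that the aryl group could shift through a compact four-membered ring of Pd4, O6, B3 and C2, and that no ligand had to leave. It therefore expected a modest barrier, the main costs being ring strain and placing the aryl group opposite the phosphine. It judged the step clearly downhill, with the charge separation gone, B3 neutral and three-coordinate with help from its ring oxygens, and a true palladium–aryl bond replacing a weak contact. It set against this a weaker donor at O6 once boron was neutral, and a new aryl bond weakened by the phosphine opposite. It placed the saddle point early to intermediate, with Pd4-C2 still short of its final value and C2-B3 stretched only moderately. It gave the para fluorine little effect and treated the distant pyrimidine as a spectator.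

Now the calculation, and I start with the bonds. The bond Pd4-C2 is completed, and C2-B3 is lost. How far does the aryl carbon travel? Pd4-C2 is 2.29 Å before the step, 2.14 Å in the transition state and 2.04 Å after the step. C2-B3 is 1.65 Å before the step and 2.02 Å at the saddle point. The angle Pd4-C2-B3 is 83° before the step and 78° in the transition structure. What do the bonds that stay do? Pd4-O6 goes from 2.12 Å before the step to 2.15 Å in the transition state. Pd4-P5 reads 2.31 Å at the transition state, against 2.25 Å before the step and 2.37 Å after the step. What happens at boron? The total of the angles between the oxygens at B3 moves from 328° through 343° in the transition state to 360°. Where does each group sit around the metal? Around Pd4, C2 faces P5 and O6 faces C1 in the transition state. The potential imitates ωB97M-V with def2-TZVPD. What does the energy do?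

Barriers start from the starting form, as gas-phase electronic energy. I find a 9.3 kcal/mol barrier. The path started from one starting conformer. I also read a return barrier of 11.1 kcal/mol. The step ends 1.8 kcal/mol below its start. This is a single step of the cycle, from a complex treated as already formed.

Now I score the forecast. For the barrier the forecast stood at 9.0 kcal/mol, 0.3 kcal/mol too low. The guess for end minus start, -16.0 kcal/mol, proved 14.2 kcal/mol too low. Then the geometry. On the forming bond at the saddle point the forecaster offered 2.25 Å, which is 0.11 Å too long. For the breaking bond at the transition state the guess came to 1.83 Å, 0.19 Å too short.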